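Look at the two rings as they are drawn before you ask for any energy. The dimethylamino member starts as `C[c:8]1[cH:1][c:2](N(C)C)o[n:4]1` and the amino member as `C[c:8]1[cH:1][c:2](N)o[n:4]1`. Where does the varied group sit? It sits on C2, and C2 is one end of the new bond: C2-N4 forms across the five-membered ring. The whole step for the dimethylamino member is `CN(C)[c:2]1o[n:4][c:8](C)[cH:1]1>>CN(C)[C:2]12O[N:4]1[C:8](C)=[CH:1]2`, and the product `C[C:8]1=[CH:1][C:2]2(N(C)C)O[N:4]12` has a three-membered ring fused to a four-membered one. In that product C2 carries four single bonds: to the amine nitrogen, to the ring oxygen, to C1 and to N4. The amino member ends in the same skeleton, `CC1=CC2(N)ON12`. The change therefore stands on an atom that gains a bond.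

What would you expect from that alone? The forecaster reasoned that both nitrogen groups feed their lone pair into the ring through C2 and that this steadies the reactant. It thought the dimethylamino group the stronger donor, so that group should give up more once C2 turns tetrahedral. The forecaster argued that two methyl groups would also be costlier to accommodate around a newly quaternary carbon. Both effects should point one way, toward an advantage for the amino member, and the gap was expected to stay limited because the group would be a spectator to the bond being made.

Now you need energies, and a convention comes with them: energies are given in electronic energy at ωB97M-V/def2-TZVP//B3LYP-D3(BJ)/def2-SVP in the gas phase, unless something else is named, and a barrier is counted from the minimum at the reactant end of the path. On which member has the advantage, the blind forecast that the amino member would have the lower barrier does not hold: the barrier in electronic energy above the minimum at the reactant end of the path at ωB97M-V/def2-TZVP//B3LYP-D3(BJ)/def2-SVP in the gas phase for the dimethylamino member, 75.1 kcal/mol, is lower than that for the amino member, 76.8 kcal/mol. From one member to the other, the calculation gives that the barrier in electronic energy above the minimum at the reactant end of the path at ωB97M-V/def2-TZVP//B3LYP-D3(BJ)/def2-SVP in the gas phase of the dimethylamino member lies 1.7 kcal/mol below that of the amino member. On the size of the gap, the blind forecast of 2.0 kcal/mol for the gap by which the amino member would lie below the other, both barriers taken in electronic energy above the minimum at the reactant end of the path at ωB97M-V/def2-TZVP//B3LYP-D3(BJ)/def2-SVP in the gas phase, came out 3.7 kcal/mol too large.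

How far apart are C2 and N4 at the top of the hill? According to the calculation, C2-N4 at the transition state of the amino member, 1.79 Å, and that bond at the transition state of the dimethylamino member, 1.78 Å, are about the same. Where along the path does that point lie? The calculation finds that the transition state is central in both members. And where does the step end? By the calculation, the reaction energy in electronic energy between the minima at the two ends of the path at ωB97M-V/def2-TZVP//B3LYP-D3(BJ)/def2-SVP in the gas phase for the amino member, 67.0 kcal/mol, and that for the dimethylamino member, 67.7 kcal/mol, are about the same.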